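Faced with `O=[C:2]1NN[CH2:8][O:6]1>>O=[CH:2]NN[CH:8]=[O:6]`, the forecaster thought of a ring opening in which H8 would migrate as a hydride from C8 to C2 and C2-O6 would break. As drawn, the reactant is a five-membered ring of C2, two nitrogens, C8 and O6. C2 bears a carbonyl oxygen and is bonded to one of the nitrogens and to O6. C8 lies between the other nitrogen and O6 and carries H8. C8 and C2 are both bonded to O6, so H8 moves between the two neighbours of that oxygen. In the drawn product the ring is gone: C2 carries the former H8, and O6 is left on C8 as a carbonyl oxygen. The two nitrogens remain bonded to each other, and the carbonyl oxygen stays on C2. C2-H8 forms, C8-H8 and C2-O6 break, and C8-O6 rises to a double bond.

The forecaster judged the geometry of this transfer unfavourable. It reasoned that the hydrogen would have to pass through a tight four-centred arrangement and arrive at C2 roughly along the line of the departing oxygen. The forecaster argued that the carbon-hydrogen bond to be broken would be ordinary and unactivated, which is mistaken, as that bond is α to both a nitrogen and an oxygen. C2 was thought to be a poor hydride acceptor, its carbonyl already delocalised with the neighbouring nitrogen and oxygen. The nitrogen next to C8 should offer some help by stabilising positive character at C8 during the departure of the hydride. From these points the forecaster inferred its figure for the barrier. The forecaster expected an open chain with two conjugated amide groups to lie below the ring in energy. It reasoned that an exothermic step should have no late transition state. The forecaster thought that a hydride transfer would need the hydrogen on its way. It concluded that the transition state would be central. The forecaster pictured C2-H8 stretched and C2-O6 elongated at that point, with a guessed length for each.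

Now the calculation. The path has a single stage. Turning to the energies, what follows is electronic energy at ωB97M-V/def2-TZVP on geometries from B3LYP-D3(BJ)/def2-SVP in the gas phase wherever nothing else is named, with each barrier counted from the minimum at the reactant end of the path. The step carries a reaction energy in electronic energy between the minima at the two ends of the path at ωB97M-V/def2-TZVP//B3LYP-D3(BJ)/def2-SVP in the gas phase that comes to -3.4 kcal/mol. How high is the saddle point between the two minima? Keeping the structures of the saddle point and of the minima on both sides as B3LYP-D3(BJ)/def2-SVP gave them, the barrier in electronic energy above the minimum at the reactant end of the path in the gas phase is 77.8 kcal/mol at B3LYP-D3(BJ)/def2-SVP, 82.7 kcal/mol at M06-2X/def2-TZVP and 80.3 kcal/mol at ωB97M-V/def2-TZVP. The blind forecast of 40.0 kcal/mol for the barrier in electronic energy above the minimum at the reactant end of the path at ωB97M-V/def2-TZVP//B3LYP-D3(BJ)/def2-SVP in the gas phase was 40.3 kcal/mol too low.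

The geometry comes next. The reacting atoms form a ring of four atoms at the transition state. The bond arriving at C2 appears in the optimised structures as C2-H8 measuring 1.12 Å at the product end of the path and as C2-H8 measuring 1.49 Å at the transition state. The forecast of 1.40 Å for C2-H8 was 0.09 Å too short, which counts as a hit. The bond that H8 departs from shows C8-H8 measuring 1.11 Å at the reactant end of the path and C8-H8 measuring 1.63 Å at the transition state. C2-H8 at the transition state, 1.49 Å, is shorter than C8-H8, 1.63 Å. The ring bond at C2 stands as C2-O6 measuring 1.37 Å at the reactant end of the path and as C2-O6 measuring 1.59 Å at the transition state. The forecast of 1.85 Å for C2-O6 was 0.26 Å too long.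

Lengths alone leave the electronic side of the step open, and here by bond order is meant the Wiberg bond order in the IAO basis, by charge the IAO charge, at B3LYP-D3(BJ)/def2-SVP. Among the four reacting bonds the calculation has C2-H8 with a bond order of 0.42 at the transition state and C8-H8 with a bond order of 0.35. Beside them stand C2-O6 with a bond order of 0.63 and C8-O6 with a bond order of 1.15. The bond order of C8-H8 at the transition state, 0.35, is smaller than that of C2-O6, 0.63.

What of the charges on the reacting atoms? The migrating hydrogen has a charge of 0.11 e on H8 at the reactant end of the path and a charge of -0.10 e on H8 at the transition state. The carbon it departs from has a charge of 0.06 e on C8 at the reactant end of the path and a charge of 0.21 e on C8 at the transition state. The carbon that receives it has a charge of 0.57 e on C2 at the reactant end of the path and a charge of 0.47 e on C2 at the transition state. The oxygen between them has a charge of -0.34 e on O6 at the reactant end of the path and a charge of -0.41 e on O6 at the transition state.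

How far has each bond travelled? C2-H8 has covered 47% of the way to its product bond order. C8-H8 has covered 62% of the way to its product bond order. C2-O6 has covered 37% of the way to its product bond order. On average the three forming and breaking bonds stand at 49% of their change in bond order. The blind forecast that the transition state would be central holds: the transition state is central.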